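Start with the bonds that have to be made and broken in `COC(=O)C[C:4](=[CH2:5])[CH2:1][N:3]=[N+:9]=[N-:7]>>COC(=O)C[C:4]([CH2:5][N:7]=[N+:9]=[N-:3])=[CH2:1]`: N7-C5 forms and N3-C1 breaks. Read the left side with me. What is attached to what? C4 carries three carbon neighbours: C1, C5 and the carbon of the chain with the ester group. C5 is a bare methylene end, double-bonded to C4. C1 is single-bonded to C4 and holds the nitrogen chain through N3. That chain runs N3, N9, N7, with N9 formally positive and N7 formally negative at the free end. Now the right side. C5 holds the nitrogen chain through N7, and C1 is the bare methylene end. C1-C4 rises to a double bond, and C4-C5 drops to a single bond. N3 stands at the free end and carries the formal negative charge.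

As drawn, from left to right, this step is a [3,3]-sigmatropic shift of an allylic azide (Winstein rearrangement). The molecules on the two sides of this step are the same, though atoms have changed places: the step is degenerate.

Here are our questions. How high is the barrier of this step? Does one saddle point carry one number, or several? And where does the path end?

We need a convention to begin with: unless the sentence names something else, read every energy as electronic energy at ωB97M-V/def2-TZVP on geometries from B3LYP-D3(BJ)/def2-SVP in the gas phase and every barrier as measured from the reactant at its lowest located minimum. On that footing, the calculation finds a barrier that comes to 28.4 kcal/mol above the reactant at its lowest located minimum, in electronic energy at ωB97M-V/def2-TZVP//B3LYP-D3(BJ)/def2-SVP in the gas phase.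

Now hold the structures still and change only the method. What do you get? Keeping the structures of the saddle point and of the minima on both sides as B3LYP-D3(BJ)/def2-SVP gave them, the barrier in electronic energy above the reactant at its lowest located minimum in the gas phase is 26.3 kcal/mol at B3LYP-D3(BJ)/def2-SVP, 24.3 kcal/mol at B3LYP-D3(BJ)/def2-TZVP, 26.8 kcal/mol at PBE0-D3(BJ)/def2-TZVP and 28.4 kcal/mol at ωB97M-V/def2-TZVP.

How does each of these sit against the method that delivered the geometries? Take the same functional with the other basis set. With B3LYP-D3(BJ)/def2-SVP as the reference, B3LYP-D3(BJ)/def2-TZVP//B3LYP-D3(BJ)/def2-SVP gives a barrier, counted from the reactant at its lowest located minimum, that is 2.0 kcal/mol lower, in electronic energy in the gas phase. And the next functional? With B3LYP-D3(BJ)/def2-SVP as the reference, PBE0-D3(BJ)/def2-TZVP//B3LYP-D3(BJ)/def2-SVP moves the barrier, counted from the reactant at its lowest located minimum, by no more than 0.5 kcal/mol, in electronic energy in the gas phase: the two values count as about the same.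

So where does the step lead? The path shows a reaction energy of -0.7 kcal/mol between the minima at the two ends of the path, in electronic energy at B3LYP-D3(BJ)/def2-SVP in the gas phase. The path also shows a reaction energy of -0.2 kcal/mol between the minima at the two ends of the path, in electronic energy at ωB97M-V/def2-TZVP//B3LYP-D3(BJ)/def2-SVP in the gas phase.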